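Which bonds change in `O=[S@:6](C(F)F)[O:1][CH2:9][C:7]#[CH:5]>>O=[S:6](C(F)F)([CH:5]=[C:7]=[CH2:9])=[O:1]`, and how high is the barrier of this step? In `[CH:5]#[C:7][CH2:9][O:1][S@:6](=O)C(F)F` the sulfur S6 bears a difluoromethyl group, a doubly bonded oxygen and the singly bonded O1; O1 is joined to the methylene carbon C9, C9 to the alkyne carbon C7, and C7 by its triple bond to the terminal carbon C5, which carries one hydrogen. As drawn, from left to right, this step is a [2,3] rearrangement of a propargyl sulfinate to an allenyl sulfone. C9-O1 breaks and C5-S6 forms, and the reacting atoms S6, O1, C9, C7 and C5 form a ring of five atoms at the saddle point. O1-S6 rises to a double bond, C7-C9 rises to a double bond, and C5-C7 drops to a double bond. In `[CH2:9]=[C:7]=[CH:5][S:6](=O)(=[O:1])C(F)F`, S6 bears two doubly bonded oxygens, the difluoromethyl group and C5 of a new allene, whose other end is the methylene carbon C9. Electronic energies in the gas phase, barriers from the reactant at its lowest located minimum; both levels on geometries from B3LYP-D3(BJ)/def2-SVP. 36.7 kcal/mol at B3LYP-D3(BJ)/def2-SVP, 31.5 kcal/mol at ωB97M-V/def2-TZVP: this step's barrier moves by -5.2 kcal/mol between the two. The moves of 85 steps computed alike in its class have the median -4.6 kcal/mol; between -6.4 kcal/mol and +0.5 kcal/mol fall eight of ten moves: this step lies inside that span. A median move of -4.6 kcal/mol is less than the scatter around it: the allowance counts for more than the median; for a next step computed alike expect the barrier at ωB97M-V/def2-TZVP within 5.1 kcal/mol of its barrier at B3LYP-D3(BJ)/def2-SVP plus the class's median: in the class itself that held for eight of ten or more of the steps. With no median added, this step's two barriers, 36.7 kcal/mol and 31.5 kcal/mol, are 5.2 kcal/mol apart; adding the median gives 32.1 kcal/mol and leaves 0.6 kcal/mol: within the allowance. This step belongs to the 85 steps counted.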